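Which bonds have to be made and broken in `CC(C)(C)[C:8]1=[CH:1][C@H:4](C)[S:6](=O)(=O)[CH2:2]1>>CC(C)(C)[C:8](/[CH:1]=[CH:4]/C)=[CH2:2].O=[S:6]=O`? The step drawn here, read from left to right, is a cheletropic loss of sulfur dioxide from a 3-sulfolene to a diene. Start with what is lost: C4-S6 breaks and C2-S6 breaks, two bonds, both to the same sulfur atom. Where do they sit in the reactant? Walk around the ring of `C[C@H:4]1[CH:1]=[C:8](C(C)(C)C)[CH2:2][S:6]1(=O)=O` from S6: S6, C4, C1, C8, C2 and back to S6, five atoms in all. What does each atom carry? S6 bears two oxygens, and they stay on it throughout. C4 is the stereocentre of the drawing, with a methyl group and a hydrogen. C2 is a methylene carbon with two hydrogens. C1 bears one hydrogen, and C8 bears the tert-butyl group. The one carbon-carbon double bond of the reactant is C1-C8, between the two ring carbons that have no bond to sulfur.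

Does any pair of atoms become bonded that had no bond in the reactant? No. The remaining changes all lie along the carbon chain: C1-C8 drops to a single bond, C4-C1 rises to a double bond, and C8-C2 rises to a double bond.

What comes out? The ring is gone, and the open-chain diene `[CH2:2]=[C:8](/[CH:1]=[CH:4]/C)C(C)(C)C` has its two double bonds at C4-C1 and C8-C2. C2 is now a methylene end, and C4 is a stereocentre no longer: as drawn, its methyl group stands trans to C8 across the new double bond. S6 leaves with its two oxygens as `O=S=O`, sulfur dioxide.

Counted from the reactant at its lowest located minimum: electronic energies, gas phase, geometries from B3LYP-D3(BJ)/def2-SVP throughout. The barrier of this step: 20.5 kcal/mol at B3LYP-D3(BJ)/def2-SVP; 25.2 kcal/mol at B3LYP-D3(BJ)/def2-TZVP; the move, +4.7 kcal/mol. Its class, 477 steps computed alike, has a median of +5.2 kcal/mol for that change, with eight of ten from +3.7 kcal/mol to +6.3 kcal/mol: this step lies inside that span. Add the class's median to a barrier at B3LYP-D3(BJ)/def2-SVP: in eight of ten or more of these steps the sum lay within 1.5 kcal/mol of the barrier at B3LYP-D3(BJ)/def2-TZVP; on a next step of the class allow for as much. On this step itself 20.5 kcal/mol with the median added gives 25.7 kcal/mol, 0.5 kcal/mol from the 25.2 kcal/mol at B3LYP-D3(BJ)/def2-TZVP: within that allowance. On the same geometries the more reliable ωB97M-V/def2-TZVP gives this step a barrier of 34.4 kcal/mol.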